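`[CH:5]#[N+:7][O-:2].[CH2:9]=[S:1]>>[CH:5]1=[N:7][O:2][CH2:9][S:1]1`

`[CH:5]#[N+:7][O-:2].C[CH:9]=[S:1]>>C[C@@H:9]1[O:2][N:7]=[CH:5][S:1]1`

One class holds both reactions shown: taken from left to right as drawn, either one is a 1,3-dipolar cycloaddition of a nitrile oxide to a thiocarbonyl group.

The hydrogen member and the methyl member share one nitrile oxide on the left-hand side, with C5 triply bonded to N7, a positive formal charge on N7 and a negative one on O2; its partner in each is a thiocarbonyl compound with a double bond S1-C9. The right-hand side of each is a five-membered ring of S1, C5, N7, O2 and C9. Two bonds are new there: C5-S1 forms and O2-C9 forms. No link between two atoms is gone, but C5-N7 is drawn double on the right-hand side, S1-C9 drops to a single bond, and the formal charges are gone. The one group that is changed stands on C9, an atom whose bonds change: a hydrogen in the hydrogen member, a methyl group in the methyl member. On the left-hand side C9 is the thiocarbonyl carbon; on the right-hand side it is the ring carbon between O2 and S1.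

A difference of 1.0 kcal/mol or less is too close to call; above that, the lower reaction energy is the more negative or less positive one; one definition serves both members: right-hand side less left-hand side, taken between the separate, relaxed molecules of the two sides; the structures of reactants and products were optimised once, at B3LYP-D3(BJ)/def2-SVP, and both levels use them; the reaction energies compared are electronic ones, for the gas phase. The reaction energies at B3LYP-D3(BJ)/def2-SVP are -43.0 kcal/mol (the hydrogen member) and -41.9 kcal/mol (the methyl member); the two differ by 1.1 kcal/mol, with the hydrogen member the lower. At ωB97M-V/def2-TZVP the hydrogen member shows a reaction energy of -49.9 kcal/mol, the methyl member one of -48.6 kcal/mol, so that the hydrogen member lies 1.3 kcal/mol lower. The difference, the methyl member's reaction energy less the hydrogen member's, is what a formal exchange would cost or give: the methyl member's reaction forwards together with the hydrogen member's backwards. The hydrogen member's reaction energy shifts by -6.9 kcal/mol between B3LYP-D3(BJ)/def2-SVP and ωB97M-V/def2-TZVP; the methyl member's shifts by -6.7 kcal/mol; with its sign, the difference is +1.1 kcal/mol before and +1.3 kcal/mol after the change, 0.2 kcal/mol apart. The count for this class covers 83 pairs built from 59 reactions: by size, reaction energies shift by 7.5 kcal/mol in the median and differences change by 0.8 kcal/mol; eight in ten differences change by no more than 1.4 kcal/mol; a lower member is named at B3LYP-D3(BJ)/def2-SVP in 55 pairs; at ωB97M-V/def2-TZVP that member stays lower in 50, gives way in none, and the call is too close in 5; the pairs counted for the class include this pair. Looking ahead to the next pair of this class, the difference at B3LYP-D3(BJ)/def2-SVP is kept as the estimate at ωB97M-V/def2-TZVP, with 1.4 kcal/mol either way covering eight cases out of ten; the ranking is kept in 50 of 55 ranked pairs; a difference changes by 0.8 kcal/mol in the median, a reaction energy on its own shifts by 7.5 kcal/mol: at least twice as much; agreement between the two settings is counted; the accuracy of either level is a separate matter. This pair: a change of 0.2 kcal/mol in the difference, within the 1.4 kcal/mol that covers eight pairs in ten; the hydrogen member stays the lower member, at B3LYP-D3(BJ)/def2-SVP and at ωB97M-V/def2-TZVP.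

How often such an estimate holds was counted on some computed cases of the class; for further cases it may hold less often.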